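Which bonds does this step make, which does it lose, and where does it stand within its class? The step as drawn is `[CH2:5]=[NH+:8][CH2-:7].FC(F)(F)[C:4]1=[CH:6]CCC1>>FC(F)(F)[C@:4]12CCC[C@H:6]1[CH2:7][NH:8][CH2:5]2`. A trifluoromethyl group stands on C4, and C6, the other carbon of the double bond, carries one hydrogen; each of these two carbons also carries a methylene group of its ring, while C5 and C7 are methylene ends joined through N8, which carries one hydrogen. The step drawn here, read from left to right, is a 1,3-dipolar cycloaddition of an azomethine ylide to an alkene. The ring that holds the reacting double bond sits under the dipole's middle atom, and the group on that ring's reacting carbon points away from that atom. The dipole is a chain of three atoms, apart from its hydrogens: C5 is double-bonded to N8, which bears the formal positive charge, and C7, on the other side of N8, bears the formal negative charge. The alkene is a ring of five carbon atoms with one double bond. On the product side stands one neutral molecule, `FC(F)(F)[C@:4]12CCC[C@H:6]1[CH2:7][NH:8][CH2:5]2`, with two rings of five atoms each. The new bonds are C5-C4 and C7-C6. C5-N8 drops to a single bond. C4-C6 drops to a single bond, and the two rings share it. No bond is gone outright; the formal charges on N8 and C7 are gone. In the product C4 has four carbon neighbours, and C4 and C6 are both stereocentres as drawn. Both levels are run on one set of geometries, from B3LYP-D3(BJ)/def2-SVP; by reaction energy is meant the difference between the separate, relaxed molecules of the two sides; the comparison is of electronic energies in the gas phase. This step's reaction energy reads -62.2 kcal/mol at B3LYP/def2-SVP and -70.9 kcal/mol at B3LYP-D3(BJ)/def2-SVP: the reaction energy shifts by -8.7 kcal/mol. In this class, with 449 steps counted, shifts run from -9.3 kcal/mol to -6.5 kcal/mol in eight cases of ten, with a median of -8.0 kcal/mol; this step, not one of those counted, lies inside that span. For a further step of this class, the reaction energy at B3LYP-D3(BJ)/def2-SVP is estimated as the one at B3LYP/def2-SVP less 8.0 kcal/mol; the margin is 1.5 kcal/mol, that span's farthest reach from its median; such a margin covers the move from one level to the other and says nothing of the error left at the second. On this step: -62.2 kcal/mol less 8.0 kcal/mol gives -70.2 kcal/mol; at B3LYP-D3(BJ)/def2-SVP the calculation gives -70.9 kcal/mol, 0.7 kcal/mol away, inside the margin.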